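`O=c1o[c:3](-c2ccccc2)[cH:7][cH:2][cH:6]1.CS[C:1]#[CH:9]>>CS[C:1]1=[CH:9][C@@:3]2(c3ccccc3)OC(=O)[C@@H:6]1[CH:2]=[CH:7]2`

`O=c1o[c:3](C(F)(F)F)[cH:7][cH:2][cH:6]1.CS[C:1]#[CH:9]>>CS[C:1]1=[CH:9][C@@:3]2(C(F)(F)F)OC(=O)[C@@H:6]1[CH:2]=[CH:7]2`

Each of the two reactions drawn here, read from left to right, is a Diels-Alder reaction of a 2-pyrone with an alkyne.

One thing differs between the two drawings: the group on C3 of the pyrone, a phenyl ring in the phenyl member and a trifluoromethyl group in the trifluoromethyl member. The rest I can read once for both. The pyrone is a six-membered ring of five carbons and one oxygen, running from the ring oxygen through C3, C7, C2 and C6 to a carbonyl carbon that closes back onto that oxygen, which makes it a cyclic ester. Its partner is a small terminal alkyne: C1 carries a methylthio group and C9 carries a hydrogen. Two bonds form, C6-C1 and C3-C9, and no bond breaks as drawn. C7-C3 and C6-C2 each drop to a single bond, C2-C7 rises to a double bond, and C1-C9 drops to a double bond. The changed group sits directly on a reacting atom: C3 takes on the new bond to C9 and keeps its group, the ring oxygen and C7. Each product is a bridged bicyclic lactone. C3 and C6 are its bridgehead atoms, and three two-atom bridges link them: the ester unit, C2-C7 and C1-C9. The methylthio group stays on C1.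

The geometries come from the gas phase for both media; both members' barriers are counted from the separated molecules; every barrier below is an electronic energy at B3LYP-D3(BJ)/def2-SVP; which barrier is the lower is said only for gaps over 1.0 kcal/mol.

In the gas phase, the phenyl member has a barrier of 19.4 kcal/mol and the trifluoromethyl member one of 14.4 kcal/mol: the trifluoromethyl member has the lower barrier, by 5.0 kcal/mol.

In a conductor-like polarizable continuum model of acetonitrile the barrier is 22.0 kcal/mol for the phenyl member and 15.2 kcal/mol for the trifluoromethyl member; the trifluoromethyl member's is the lower by 6.8 kcal/mol.

From the gas phase to the conductor-like model of acetonitrile the phenyl member's barrier moves by +2.6 kcal/mol and the trifluoromethyl member's by +0.8 kcal/mol: the gap (the trifluoromethyl member's barrier less the phenyl member's) goes from -5.0 kcal/mol to -6.8 kcal/mol and so moves by 1.8 kcal/mol.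

For the 533 pairs counted in this class, which 315 reactions make up, the same change of medium moves a barrier by 1.2 kcal/mol in the median and a pair's gap by 0.5 kcal/mol, sizes without sign; eight of ten gaps move by 0.9 kcal/mol or less; of the 344 pairs whose gap is called in the gas phase, the order in the conductor-like model of acetonitrile is the same in 308, the reverse in none and too close to call in 36; the count takes in this pair too.

If a further pair of this class is in question, what the gap is in the gas phase serves as the estimate in the conductor-like model of acetonitrile, and eight of ten stay within 0.9 kcal/mol of that; a barrier by itself moves by 1.2 kcal/mol in the median, at least twice as far as a gap (0.5 kcal/mol); how true the continuum model is lies outside these numbers.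

The gap of this pair moves by 1.8 kcal/mol, which lies beyond the 0.9 kcal/mol that covers eight cases of ten; the trifluoromethyl member has the lower barrier in the gas phase and in the conductor-like model of acetonitrile alike: the order holds.

How often such an estimate holds was counted on some computed cases of the class; for further cases it may hold less often.

Outside that comparison, on the same geometries, the more reliable ωB97M-V/def2-TZVP gives gas-phase barriers of 23.5 kcal/mol for the phenyl member and 21.9 kcal/mol for the trifluoromethyl member.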